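The tert-butyl member: `CC(C)(C)[N+:6]([B-:8](Cl)(Cl)[CH2:3][CH:1]=[CH2:9])=[CH2:4]>>CC(C)(C)[N:6]([B:8](Cl)Cl)[CH2:4][CH2:9][CH:1]=[CH2:3]`

The dimethoxymethyl member: `COC(OC)[N+:6]([B-:8](Cl)(Cl)[CH2:3][CH:1]=[CH2:9])=[CH2:4]>>COC(OC)[N:6]([B:8](Cl)Cl)[CH2:4][CH2:9][CH:1]=[CH2:3]`

Each of the two reactions drawn here, read from left to right, is a transfer of the allyl group from boron to the imine carbon within the adduct of an allylborane with an imine, over a ring of six, giving an aminoborane.

One change separates the two structures: the group on N6, tert-butyl in the tert-butyl member and dimethoxymethyl in the dimethoxymethyl member. Tert-butyl is a carbon carrying three methyl groups; dimethoxymethyl is a carbon carrying one hydrogen and two methoxy groups. The rest of the reactant is common to both. N6 has a formal positive charge and a double bond to the methylene carbon C4. It is also bonded to B8, which has a formal negative charge, two chlorines and the allyl group, attached through C3. Along the allyl group, C3 is bonded to C1, and C1 is double-bonded to the terminal carbon C9. The ring of six runs C9, C1, C3, B8, N6, C4. In both members C9-C4 forms and C3-B8 breaks. In the same step C1-C3 rises to a double bond, C9-C1 drops to a single bond, and N6-C4 drops to a single bond. The changed group sits on N6, a ring atom next to C4 and next to B8. Each product is a neutral aminoborane: N6 carries the group, B8 with its two chlorines, and a four-carbon chain running C4, C9, C1, C3, with a terminal double bond between C1 and C3.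

Every barrier below is computed at B3LYP-D3(BJ)/def2-SVP in the gas phase; both kinds of energy rest on the geometries computed at B3LYP-D3(BJ)/def2-SVP, and the harmonic frequencies are computed there too; at 1.0 kcal/mol or less a gap counts as too close to call; for either member a barrier is the height above the reactant at its lowest located minimum; a zero-point-corrected energy holds the electronic energy and the zero-point energy of the harmonic vibrations. The members are compared by their boat transition states, and the chair ones are left out.

The tert-butyl member comes to a barrier of 16.1 kcal/mol in electronic energy, the dimethoxymethyl member to one of 12.1 kcal/mol: the two lie 4.0 kcal/mol apart, and the dimethoxymethyl member has the lower barrier.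

In the zero-point-corrected energy one finds a barrier of 16.1 kcal/mol for the tert-butyl member and of 12.1 kcal/mol for the dimethoxymethyl member; between the two lies a gap of 4.0 kcal/mol, the dimethoxymethyl member being the lower.

The change from electronic energy to the zero-point-corrected energy moves the tert-butyl member's barrier by 0.0 kcal/mol and the dimethoxymethyl member's by 0.0 kcal/mol; the gap, the dimethoxymethyl member's barrier less the tert-butyl member's, stays at -4.0 kcal/mol: unchanged to the tenth.

Taking the counted pairs of the class together, 101 pairs of 97 reactions, a gap moves by 0.1 kcal/mol in the median where a barrier moves by 0.3 kcal/mol (sizes alone), and by 0.2 kcal/mol or less in eight pairs of ten; among the 71 pairs with a called gap in electronic energy the order is the same in the zero-point-corrected energy for 69, the other way round for none and too close to call for 2; this pair is among those counted.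

As for a further pair of this class, the estimate of the gap in the zero-point-corrected energy is the gap in electronic energy, to within 0.2 kcal/mol in eight cases of ten; against a gap's 0.1 kcal/mol, a barrier's own median move is 0.3 kcal/mol: twice as much or more; these numbers leave aside how near the harmonic treatment comes to the truth.

The gap of this pair moves by 0.0 kcal/mol, which lies within the 0.2 kcal/mol that covers eight cases of ten; and the order stands: the lower barrier is the dimethoxymethyl member's in electronic energy and in the zero-point-corrected energy.

How often such an estimate holds was counted on some computed cases of the class; for further cases it may hold less often.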